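Student: How high is the barrier when these two molecules close a ring, and what does the transition state look like?

Tutor: Let us begin where somebody without a computer began. On seeing the structures, the forecaster thought of a cycloaddition in which both new bonds would be made in one go. Nothing would have to break outright, so the forecaster reasoned that the barrier should come from the bending of the two molecules and from the pi overlap that they would give up. The forecaster judged both molecules to be electron-poor, each with its cyano group, and expected a frontier gap that would not be especially small. That should push the barrier upward, the forecaster argued, but the slender dipole and a reactive ring double bond should keep the approach open. For the geometry, the forecaster assumed that the carbon-carbon bond would run ahead of the carbon-oxygen bond, because the dipole carbon should be the better acceptor and the oxygen should wait for the bending at nitrogen. The carbon-oxygen contact was therefore expected to be the longer of the two. With much energy expected to be released and both contacts expected to be long, the forecaster concluded that the saddle point would come early.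

Now to the structures themselves. In what follows, partner A is `N#C[C:3]#[N+:6][O-:8]`, which bears C3, N6 and O8, and partner B is `N#C[C:1]1=[CH:7]CCC1`, which bears C1 and C7. The whole change, with labels, is `N#C[C:3]#[N+:6][O-:8].N#C[C:1]1=[CH:7]CCC1>>N#C[C:3]1=[N:6][O:8][C@@H:7]2CCC[C@:1]12C#N`. C3-C1 forms and O8-C7 forms, so an additional ring closes onto the carbocycle. At the saddle point the reacting atoms form a ring of five atoms, and the path has a single stage.

What are the distances there? The optimised saddle point has a C3-C1 distance of 2.25 Å at the transition state, against a C3-C1 distance of 1.53 Å at the product end of the path. On this carbon-carbon contact, the blind forecast of 2.25 Å for C3-C1 at the transition state was exactly right, which counts as a hit. The other contact shows an O8-C7 distance of 2.27 Å, and the ring once closed has an O8-C7 distance of 1.46 Å at the product end of the path. The blind forecast of 2.45 Å for O8-C7 at the transition state was 0.18 Å too long. The vibration that carries the system over the top has a single imaginary frequency of 424i cm-1, and of the stretching of the two forming bonds in the imaginary mode, C3-C1 makes up 64%.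

How far have the bonds come? A word on the measures: the charges are IAO charges and the bond orders are of Wiberg's kind, in the IAO basis, at B3LYP-D3(BJ)/def2-SVP. By these measures the bond order of C3-C1 at the transition state, 0.26, and that of O8-C7, 0.24, are about the same. In terms of progress, the two forming bonds have made 27% of their change in bond order on average at the transition state, and the calculation assigns a synchronicity of 0.96 at the transition state. Among the bonds that give up order, the saddle point shows a bond order of 1.99 for C3-N6 at the transition state and a bond order of 1.50 for C1-C7. As for where the saddle point lies on the path, the blind forecast that the transition state would be early holds: the saddle point is early.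

Does charge move between the molecules? In the calculation partner A has taken up 0.08 e of charge at the transition state. The orbitals give the setting for this, since the gap from the HOMO of partner A to the LUMO of partner B at B3LYP-D3(BJ)/def2-SVP, 7.1 eV, is larger than the gap from the HOMO of partner B to the LUMO of partner A at B3LYP-D3(BJ)/def2-SVP, 4.9 eV.

Now the energies, and a convention for them: unless something else is named, an energy here is an electronic energy at ωB97M-V/def2-TZVP on geometries from B3LYP-D3(BJ)/def2-SVP in the gas phase, and a barrier is counted from the complex of the two partners. The end of the path lies at a reaction energy in electronic energy between the minima at the two ends of the path at ωB97M-V/def2-TZVP//B3LYP-D3(BJ)/def2-SVP in the gas phase that comes to -45.4 kcal/mol. What does the bending cost? Here the electronic distortion energy of partner B at B3LYP-D3(BJ)/def2-SVP in the gas phase, 5.3 kcal/mol, is smaller than that of partner A, 21.2 kcal/mol. Set against these costs is an electronic interaction energy of -15.9 kcal/mol between the two distorted partners at the transition state at B3LYP-D3(BJ)/def2-SVP in the gas phase. A surrounding medium can be asked about too: going from the gas phase to the SMD (solvation model based on density) continuum model of acetonitrile at B3LYP-D3(BJ)/def2-SVP, in electronic energy, moves the barrier, counted from the separated molecules, by 0.9 kcal/mol, which counts as about the same. Then the climb itself, for which the calculation finds a barrier in electronic energy above the complex of the two partners at ωB97M-V/def2-TZVP//B3LYP-D3(BJ)/def2-SVP in the gas phase that comes to 17.3 kcal/mol. Set beside that number, the blind forecast of 14.0 kcal/mol for the barrier in electronic energy above the complex of the two partners at ωB97M-V/def2-TZVP//B3LYP-D3(BJ)/def2-SVP in the gas phase was 3.3 kcal/mol too low.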